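A: Start with the drawn reactant, `C1[NH:3][CH2:1][C:8](=[O:10])[C@H:4]1[OH:6]`. It is a five-membered ring with one nitrogen. C1 sits between the ring nitrogen N3 and the carbonyl carbon C8, and it carries H1. On the other side of C8 stands C4, which bears the hydroxyl oxygen O6.

B: And the products?

A: Water, `[OH2:6]`, and the ring `C1[NH:3][CH+:1][C:8]([O-:10])=[CH:4]1`, drawn with a positive charge on C1 and a negative charge on O10. H1 goes over to the hydroxyl oxygen: C1-H1 breaks and O6-H1 forms. O6-C4 breaks, which frees the water. In the drawing C4-C8 rises to a double bond and C8-O10 drops to a single bond.

B: Which atoms make up the loop?

A: H1, C1, C8, C4 and O6, a ring of five atoms at the transition state.

B: What would one expect from the structures alone?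

A: The forecaster reasoned that a product with separated charges should be costly without a medium around it. It also thought that a carbon next to a carbonyl group would be a poor place to let go of a hydroxyl group. From both it expected a very high barrier, and it expected a transition state close to the charged product in character.

B: And the sequence of the bond changes?

A: The forecaster argued that the hydroxyl group would have to begin leaving C4, so that the oxygen could swing toward the hydrogen. The hydrogen on C1 was expected to be handed over only afterwards. With no intermediate implied, the forecaster expected a path without a stop on the way.

B: Then let us walk the path. Conventions, please.

A: For the energies, unless something else is named, an energy here is an electronic energy at B3LYP-D3(BJ)/def2-SVP in the gas phase, and a barrier is counted from the minimum at the reactant end of the path. For the bonds, by bond order is meant the Wiberg bond order in the IAO basis.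

B: Where is the top, and what does the hydrogen look like there?

A: The calculation finds that the transition state comes at 52% of the stretch of the path in which the bonds change. Right beside it there is a point to look at, with H1 between its two partners and the hydroxyl oxygen still on C4: 50% into the stretch of the path in which the bonds change, the electronic energy at B3LYP-D3(BJ)/def2-SVP in the gas phase stands at 69.4 kcal/mol above the minimum at the reactant end of the path; O6-H1 is 1.07 Å long (bond order 0.62), C1-H1 is 1.93 Å long (0.17), O6-C4 is 1.64 Å long (0.68).

B: So how high is the climb?

A: The calculation gives a 69.4 kcal/mol barrier in electronic energy above the minimum at the reactant end of the path at B3LYP-D3(BJ)/def2-SVP in the gas phase. A second level on the same geometry gives a 71.5 kcal/mol barrier in electronic energy above the minimum at the reactant end of the path at ωB97M-V/def2-TZVP//B3LYP-D3(BJ)/def2-SVP in the gas phase. On the height, the blind forecast of 60.0 kcal/mol for the barrier in electronic energy above the minimum at the reactant end of the path at B3LYP-D3(BJ)/def2-SVP in the gas phase came out 9.4 kcal/mol too low.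

B: And the position of the top?

A: On that point, the blind forecast that the transition state would be late holds: judged by how far the bond changes have come, the transition state is late.

B: Now the two bonds to H1. How do they relate?

A: The calculation says that along the path C1-H1 and O6-H1 change together. In detail, C1-H1 reaches half of its change at 32% of the stretch of the path in which the bonds change, and O6-H1 reaches half of its change at 35% of that stretch.

B: And the bond from C4 to the oxygen?

A: There, O6-C4 reaches half of its change at 69% of that stretch. On the sequence, the blind forecast that O6-C4 would change before C1-H1 along the path does not hold: along the path O6-C4 lags behind C1-H1.

B: What remains to watch beyond the top?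

A: The departure of the water from C4. Near the end of the stretch, 95% into the stretch of the path in which the bonds change, the electronic energy at B3LYP-D3(BJ)/def2-SVP in the gas phase stands at 59.5 kcal/mol above the minimum at the reactant end of the path; O6-H1 is 0.98 Å long (bond order 0.82), C1-H1 is 2.30 Å long (0.03), O6-C4 is 2.00 Å long (0.24).

B: Any stop on the way?

A: On the shape of the path, the blind forecast that the path would run in one stage holds: the path runs in one stage.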